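The bonds to be made and broken carry the atom labels of the reaction as drawn, `c1ccc([C:4]([CH:1]=[C:5]=[O:7])=[O:3])cc1.CC(C)[CH:10]=[O:2]>>CC(C)[C@@H:10]1[O:3][C:4](c2ccccc2)=[CH:1][C:5](=[O:7])[O:2]1`. As drawn, from left to right, this step is a [4+2] cycloaddition of an alpha-oxoketene with a carbonyl compound to a 1,3-dioxin-4-one. One reactant is a ketene: C5 is double-bonded to O7 and to C1, and C1 bears one hydrogen. C1 also carries a benzoyl group, in which C4 is double-bonded to O3 and bears a phenyl ring. The other reactant is isobutyraldehyde: its carbonyl carbon C10 is double-bonded to O2 and bears one hydrogen and an isopropyl group. Two bonds form, O3-C10 and C5-O2: the benzoyl oxygen attaches to the aldehyde carbon, and the aldehyde oxygen attaches to the ketene carbon. None breaks as drawn: each pair of atoms joined in the reactants is still joined in the product. C10-O2 drops to a single bond, as do O3-C4 and C1-C5, while C4-C1 rises to a double bond. O7-C5 is drawn as a double bond on both sides. No formal charge is drawn on any atom of the reactants or the product. The new ring has six members: C10, O3, C4, C1, C5 and O2. C10 now bears two oxygens, its hydrogen and the isopropyl group; it is a stereocentre, drawn with one configuration, and the reactants have none. C5 now bears O2 and O7 as an ester carbon. C1 keeps its hydrogen, and C4 keeps the phenyl ring. Geometries from B3LYP-D3(BJ)/def2-SVP; on them electronic energies in the gas phase, barriers from the complex of the two partners. The barriers here count from the complex to which the two molecules first bind: at B3LYP-D3(BJ)/def2-SVP it lies 6.8 kcal/mol below them, and from them the barrier would read -2.4 kcal/mol, a negative number. The depth of the complex is no sharp number here: in a double-zeta basis close partners borrow each other's basis functions, and that lowers both the complex and the transition state by a few kcal/mol against the separated molecules. This step's barrier is 4.4 kcal/mol at B3LYP-D3(BJ)/def2-SVP and 7.6 kcal/mol at ωB97M-V/def2-TZVP: it moves by +3.2 kcal/mol. Over 248 steps of the class, computed alike, that change has a median of +3.2 kcal/mol; its middle eight tenths run from +2.1 kcal/mol to +3.8 kcal/mol: this step lies inside that span. The barrier at B3LYP-D3(BJ)/def2-SVP with the class's median added came within 1.1 kcal/mol of the barrier at ωB97M-V/def2-TZVP in eight of ten or more of these steps: allow for as much on a next step of the class. For this step the sum is 7.6 kcal/mol and the barrier at ωB97M-V/def2-TZVP 7.6 kcal/mol: 0.0 kcal/mol apart, within the allowance; without the median added the miss is 3.2 kcal/mol; this step is one of the 248 steps counted.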